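`COC(=O)[C:2](/[CH:9]=[N:6]/c1ccccc1)=[N+:4]=[N-:1]`

For the bonds to be made and broken around N6, N1, N4, C2 and C9, the place to start is the drawing: `COC(=O)[C:2](/[CH:9]=[N:6]/c1ccccc1)=[N+:4]=[N-:1]>>COC(=O)[c:2]1[cH:9][n:6](-c2ccccc2)[n:1][n:4]1`. The step drawn here, read from left to right, is a ring closure of an alpha-diazoimine to a 1,2,3-triazole.

On the left stands an open chain. C2 carries the diazo group, the methyl ester and C9. The diazo group is a chain of two nitrogens, with N4 bound to C2 and N1 at the free end; N4 has the formal plus charge and N1 the formal minus charge. C9 bears one hydrogen and is drawn with a double bond to N6, the imine nitrogen, and N6 carries the phenyl ring.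

On the right stands an isomer of that molecule: a five-membered ring of three nitrogens and two carbons, with no formal charges drawn on it.

The one new bond is N6-N1, which joins the free end of the diazo group to the imine nitrogen and closes the ring. It links a nitrogen with no substituent to a nitrogen bearing the phenyl ring. No bond is gone outright. On the left N6-C9 is drawn double, C9-C2 single and N4-N1 as part of the diazo group; on the right all three are drawn as ring bonds, as is C2-N4, which is double on the left. The ester group now stands on a ring carbon, C2, next to C9, the ring carbon with the hydrogen. N4 and N1 are the two ring nitrogens with no substituent.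

The energies are electronic, in the gas phase; the geometries come from B3LYP-D3(BJ)/def2-SVP and stay the same at both levels; a reaction energy is the difference between the reactant and the product, each at its lowest located minimum. At M06-2X/def2-TZVP this step's reaction energy is -16.2 kcal/mol; at ωB97M-V/def2-TZVP it is -18.8 kcal/mol, a shift of -2.6 kcal/mol. Over 92 counted steps of this class, shifts run from -2.9 kcal/mol to -1.8 kcal/mol in eight cases of ten, with a median of -2.4 kcal/mol; among those counted, this step lies inside that span. As to a further step of the class, the estimate of the reaction energy at ωB97M-V/def2-TZVP is the value at M06-2X/def2-TZVP less 2.4 kcal/mol, give or take 0.6 kcal/mol, that span's farthest reach from its median; the margin is on the shift between the two levels alone, not on how accurate either level is. This step by the rule: -16.2 kcal/mol less 2.4 kcal/mol comes to -18.6 kcal/mol; the calculation at ωB97M-V/def2-TZVP has -18.8 kcal/mol; 0.2 kcal/mol apart, inside the margin.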